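`Cl[C:6]#[N+:3][O-:9].CO[C:7]1=[CH:4]CCCC1=O`

Two bonds have to be made, and each joins the two molecules: C6-C7 forms between the carbon of the nitrile oxide and the methoxy-bearing alkene carbon of the enone, while O9-C4 forms between the oxygen of the nitrile oxide and the other alkene carbon. In the same step, C6-N3 drops to a double bond and C7-C4 drops to a single bond. The reaction as a whole is `Cl[C:6]#[N+:3][O-:9].CO[C:7]1=[CH:4]CCCC1=O>>CO[C@@:7]12C(=O)CCC[C@@H:4]1[O:9][N:3]=[C:6]2Cl`.

The three-atom component, `Cl[C:6]#[N+:3][O-:9]`, is a nitrile oxide. Chlorine is the one substituent on C6, a triple bond joins C6 to N3, and O9 stands on N3. As drawn, N3 carries a formal positive charge and O9 a formal negative charge.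

The other molecule, `CO[C:7]1=[CH:4]CCCC1=O`, is a cyclohexenone. Its six-membered ring consists of the carbonyl carbon, C7, C4 and three methylene groups. C7 bears the methoxy group and is bonded directly to the carbonyl carbon. C4 bears one hydrogen and is bonded to a methylene group of the ring.

At the transition state, the reacting atoms C6, C7, C4, O9 and N3 form a ring of five atoms.

The product, `CO[C@@:7]12C(=O)CCC[C@@H:4]1[O:9][N:3]=[C:6]2Cl`, is a fused bicycle with no formal charges. Its new five-membered ring contains oxygen and nitrogen as neighbours and shares the atoms C7 and C4 with the six-membered carbocycle. The chlorine stays on C6, and O9 stays bonded to N3. C7 keeps its methoxy group and now has four non-hydrogen neighbours: the methoxy oxygen, the carbonyl carbon, C4 and C6. C4 keeps its hydrogen and now carries O9. The ketone and the three methylene groups remain in the six-membered ring.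

For this reaction's class there is a card, counted over 51 reactions that we computed ourselves; as drawn, each is a 1,3-dipolar cycloaddition of a nitrile oxide to an alkene, and each has a path that joins its two ends; all of them pair a nitrile oxide with a cyclic enone, and vary in the group on the nitrile oxide's carbon and in the group on the double-bond carbon beside the carbonyl carbon of the cyclohexenone. The level is ωB97M-V/def2-TZVP//B3LYP-D3(BJ)/def2-SVP in the gas phase, the energies are electronic, and a barrier counts from the separated molecules. The card's barriers have a median of 12.2 kcal/mol; eight of ten lie between 8.6 kcal/mol and 14.5 kcal/mol. Tried on its own members, each left out in turn, the median of the others misses the calculated barrier by 2.0 kcal/mol on the mean; 57% of these estimates lie within two kcal/mol. Made without this reaction, the estimate is 12.2 kcal/mol. The barrier from the calculation itself is 9.7 kcal/mol. That lies inside the span of the card's middle eight tenths. The estimate missed by 2.5 kcal/mol, too high; that is about as large as the card's mean error of 2.0 kcal/mol. At the saddle point, for C6-C7 eight of ten of the card's reactions have 2.12 Å to 2.28 Å, the card estimates 2.21 Å, and the calculation gives 2.28 Å; for O9-C4 eight of ten of the card's reactions have 2.20 Å to 2.56 Å, the card estimates 2.33 Å, and the calculation gives 2.27 Å. As judged by how far its bonds have changed, the saddle point is early.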